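How does the ester come apart in `Fc1cccc([CH2:1][CH2:8][O:5][CH:4]=[O:3])c1>>[OH:3][CH:4]=[O:5].Fc1cccc([CH:1]=[CH2:8])c1`, and how high is the barrier?

The forecaster's first thought was that O3 would take H1 from C1 through a ring of six atoms, while C8-O5 would break. The step drawn here, read from left to right, is an ester pyrolysis (syn elimination of an acid from a carboxylic or carbonic ester).

Read the drawing with me, since everything here starts from it. In `Fc1cccc([CH2:1][CH2:8][O:5][CH:4]=[O:3])c1`, C1 carries the fluorinated aryl ring and H1, and C8 carries O5. O5 is joined to C4, the carbon of the ester group, and C4 bears O3 as its carbonyl oxygen. H1-O3 forms, while H1-C1 and C8-O5 break. C1-C8 rises to a double bond. O5-C4 rises to a double bond as well, and C4-O3 drops to a single bond. The two products are `C=Cc1cccc(F)c1` and `O=CO`.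

Now follow the forecaster on the height of the barrier. The forecaster expected the new double bond to conjugate with the aryl ring. The forecaster reasoned that this conjugation would stabilize the transition state relative to a simple alkyl formate. It mistakenly thought the aryl ring would help carry partial positive character at C1 as the carbon-oxygen bond stretched (that character builds at C8, the carbon that loses the oxygen), but it expected the meta fluorine to temper that supposed effect. The forecaster argued that a carbonyl carbon bearing only hydrogen would make the cyclic geometry cheap to reach. The forecaster inferred a barrier from these points and named a figure.

The geometry came next in that reasoning. The forecaster pictured H1 roughly midway between C1 and O3. It reasoned that H1-C1 would be stretched beyond its resting length and that H1-O3 would still be forming. The forecaster concluded that the ring would have reorganized a good way with the alkene still unformed, and that the transition state would be central.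

Now to the calculation. The saddle point has a single imaginary frequency of 1574i cm-1. Of the stretching of the three forming and breaking bonds in the imaginary mode, H1-C1 makes up 50%. Of the stretching of the three forming and breaking bonds in the imaginary mode, H1-O3 makes up 49%. Of the stretching of the three forming and breaking bonds in the imaginary mode, C8-O5 makes up 1%.

Take the lengths one bond at a time. On the carbon side, the path starts with H1-C1 at 1.10 Å at the reactant end of the path, and the optimised saddle point has H1-C1 at 1.36 Å at the transition state. The forecast of 1.38 Å for H1-C1 is 0.02 Å longer than the calculated value and counts as a hit.

On the oxygen side, the path ends with H1-O3 at 0.98 Å at the product end of the path, and the computed saddle point has H1-O3 at 1.26 Å at the transition state. The forecast of 1.22 Å for H1-O3 is 0.04 Å shorter than the calculated value and counts as a hit.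

The remaining breaking bond runs from C8-O5 at 1.44 Å at the reactant end of the path to C8-O5 at 1.92 Å at the transition state.

Lengths are one view of the saddle point, and electrons are another. The charges are IAO charges and the bond orders are of Wiberg's kind, in the IAO basis, at B3LYP-D3(BJ)/def2-SVP. The travelling hydrogen shows a charge of 0.15 e on H1 at the reactant end of the path and a charge of 0.29 e on H1 at the transition state. The alkoxy oxygen shows a charge of -0.34 e on O5 at the reactant end of the path and a charge of -0.42 e on O5 at the transition state.

At the saddle point, the three bonds that form or break stand at a bond order of 0.40 for H1-O3, a bond order of 0.41 for H1-C1 and a bond order of 0.43 for C8-O5. The other ring bonds on our list have a bond order of 1.32 for C1-C8, a bond order of 1.48 for O5-C4 and a bond order of 1.45 for C4-O3.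

How far has each bond come? H1-O3 has made 50% of its change in bond order, H1-C1 has made 57% of its change in bond order, and C8-O5 has made 53% of its change in bond order. The three forming and breaking bonds have made 54% of their change in bond order on average. The blind forecast that the transition state would be central holds: the saddle point is central.

That leaves your second question, the height. The level is ωB97M-V/def2-TZVP//B3LYP-D3(BJ)/def2-SVP in the gas phase and the energies are given in electronic energy, unless something else is named; a barrier is counted from the minimum at the reactant end of the path. The path has a single stage. The step as a whole comes with an 8.9 kcal/mol reaction energy in electronic energy between the minima at the two ends of the path at ωB97M-V/def2-TZVP//B3LYP-D3(BJ)/def2-SVP in the gas phase. The climb to the saddle point comes out as a 48.9 kcal/mol barrier in electronic energy above the minimum at the reactant end of the path at ωB97M-V/def2-TZVP//B3LYP-D3(BJ)/def2-SVP in the gas phase. The blind forecast of 44.0 kcal/mol for the barrier in electronic energy above the minimum at the reactant end of the path at ωB97M-V/def2-TZVP//B3LYP-D3(BJ)/def2-SVP in the gas phase lies 4.9 kcal/mol under the calculated value.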